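Before any calculation, a forecaster could see the two structures, the bonds that change, the level and the medium, and it could see no number at all. The reaction as drawn is `FC(F)(F)c1cccc(-c2cc[n:9]cc2)c1.[CH2:6]1[O:8][O:1]1>>FC(F)(F)c1cccc(-c2cc[n+:9]([O-:8])cc2)c1.[CH2:6]=[O:1]`. As drawn, from left to right, this step is an oxidation of a pyridine at nitrogen to its N-oxide by a dioxirane. Partner A is `FC(F)(F)c1cccc(-c2cc[n:9]cc2)c1`, which bears N9, and partner B is `[CH2:6]1[O:8][O:1]1`, which bears O1, C6 and O8. Partner B is a three-membered ring of C6, O8 and O1. In partner A, N9 stands in a six-membered ring, the ring carbon opposite N9 carries a phenyl ring, and that phenyl ring bears the trifluoromethyl group. As drawn, N9-O8 forms, O8-O1 and O8-C6 break, and O1 stays on C6, where O1-C6 rises to a double bond.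

The forecaster pictured the lone pair of N9 attacking O8 in a single motion. It reasoned that O8 would let go of both ring partners in that motion. The forecaster reasoned that the transfer should be easy. It thought the effect of the trifluoromethyl group on N9 should be small across two rings. It expected the free-energy barrier to be inflated mainly by the loss of translational and rotational entropy on bringing two molecules together. The forecaster argued that the oxygen-oxygen bond should be the weakest bond of the ring. It expected O8-O1 to lead the motion and to stretch strongly from its ring value. The forecaster thought that O8-C6 should lag and lengthen by a smaller amount. It reasoned that N9-O8 would still be forming at a long distance. The forecaster concluded that the transition state would be central, because the cleavage of O8-O1 should be well advanced while O8-C6 and N9-O8 should be partly developed.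

The calculation locates a saddle point with a single imaginary frequency of 467i cm-1, and the path has a single stage. Unless something else is named, an energy here is a free energy (low modes after Grimme, 1 atm) at ωB97M-V/def2-TZVP on geometries from B3LYP-D3(BJ)/def2-SVP in the gas phase and a barrier is counted from the separated molecules. The step as a whole has a reaction energy that comes to -27.5 kcal/mol between the separate, relaxed molecules of the two sides, in free energy (low modes after Grimme, 1 atm) at ωB97M-V/def2-TZVP//B3LYP-D3(BJ)/def2-SVP in the gas phase. Reshaping the two molecules for the saddle point has its price: the electronic distortion energy of partner A at B3LYP-D3(BJ)/def2-SVP in the gas phase, 1.6 kcal/mol, is smaller than that of partner B, 33.1 kcal/mol. Against that stands an electronic interaction energy of -24.0 kcal/mol between the two distorted partners at the transition state at B3LYP-D3(BJ)/def2-SVP in the gas phase. In electronic energy, the path shows a barrier of 10.6 kcal/mol above the separated molecules, in electronic energy at B3LYP-D3(BJ)/def2-SVP in the gas phase. Turning to free energy, one set of structures, the saddle point and the minima on both sides as optimised at B3LYP-D3(BJ)/def2-SVP, gives a barrier in free energy (low modes after Grimme, 1 atm) above the separated molecules in the gas phase of 21.7 kcal/mol at B3LYP-D3(BJ)/def2-SVP, 35.7 kcal/mol at M06-2X/def2-TZVP, 27.7 kcal/mol at ωB97X-D/6-311+G(d,p), 31.0 kcal/mol at ωB97X-D/def2-TZVP and 32.3 kcal/mol at ωB97M-V/def2-TZVP. The blind forecast of 20.0 kcal/mol for the barrier in free energy (low modes after Grimme, 1 atm) above the separated molecules at ωB97M-V/def2-TZVP//B3LYP-D3(BJ)/def2-SVP in the gas phase came out 12.3 kcal/mol too low.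

The geometry of the ring comes next. Partner B begins with O8-O1 at 1.49 Å at the reactant end of the path, and the saddle point has O8-O1 at 1.95 Å at the transition state. The forecast of 1.95 Å for O8-O1 came out exactly right, which counts as a hit. The other ring bond of the transferred oxygen begins with O8-C6 at 1.38 Å at the reactant end of the path and arrives at O8-C6 at 1.45 Å at the transition state. The forecast of 1.50 Å for O8-C6 came out 0.05 Å too long, which counts as a hit. The bond that the nitrogen makes shows N9-O8 at 1.77 Å, and the finished molecule has N9-O8 at 1.27 Å at the product end of the path.

By bond order is meant the Wiberg bond order in the IAO basis, by charge the IAO charge, at B3LYP-D3(BJ)/def2-SVP. Between the partners, partner A has given up 0.48 e of charge at the transition state, and partner B has taken up 0.48 e of charge at the transition state. Atom by atom, the calculation has N9 with a charge of -0.29 e at the reactant end of the path and N9 with a charge of -0.01 e at the transition state. The oxygen that stays on carbon appears as O1 with a charge of -0.23 e at the reactant end of the path and O1 with a charge of -0.48 e at the transition state. At the saddle point the three changing bonds carry an N9-O8 bond order of 0.51, an O8-O1 bond order of 0.44 and an O8-C6 bond order of 0.83. In terms of progress, N9-O8 has covered 41% of the way to its product bond order, and O8-O1 has covered 56% of the way to its product bond order. O8-C6 has covered 14% of the way to its product bond order, and the three forming and breaking bonds have made 37% of their change in bond order on average. The step has a synchronicity of 0.69 at the transition state. On the position of the saddle point along the path: the blind forecast that the transition state would be central does not hold: the saddle point is early.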